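At the reactant end of the path, before any bond has started to change, the molecule is the left-hand side of this reaction: `FC(F)[C:6]([O:2][CH2:1][CH:9]=[CH2:4])=[S:7]>>FC(F)[C:6](=[O:2])[S:7][CH2:4][CH:9]=[CH2:1]`. Read the reactant from its centre, C6. This carbon has three neighbours: sulfur S7 by a double bond, oxygen O2 by a single bond, and the carbon of a difluoromethyl group by a single bond. O2 in turn carries the allyl chain. C1 is a methylene carbon bonded to O2, C9 is the middle carbon, and C4 is the methylene end, joined to C9 by the carbon-carbon double bond. Sulfur and the end of the allyl chain are thus the two ends of a chain of six atoms: S7, C6, O2, C1, C9, C4.

The step drawn here, read from left to right, is a concerted [3,3] rearrangement of an O-allylic thiono compound to the S-allylic thiolo compound.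

Take the sigma bonds of the chain to begin with. S7-C4 forms, a new bond between the sulfur and the methylene end of the allyl chain. O2-C1 breaks, and the oxygen parts from the carbon that held it in the reactant. At the centre of the molecule, S7-C6 drops to a single bond and C6-O2 rises to a double bond, so the thiocarbonyl sulfur of the reactant becomes the singly bonded sulfur of the product, and the singly bonded oxygen becomes a carbonyl oxygen. In the allyl chain, C9-C4 drops to a single bond and C1-C9 rises to a double bond. C1 is now the methylene end of the alkene, and C4 is the methylene carbon bonded to sulfur. The allyl chain is therefore attached through its other end in the product.

At the saddle point of the calculation, the reacting atoms S7, C6, O2, C1, C9 and C4 form a ring of six atoms, and they lie roughly as in the boat form of cyclohexane, not as in its chair form.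

As for what the reacting atoms bear, C1 and C4 each carry two hydrogens in the reactant's drawing of the chain, and C9 carries one hydrogen. The allyl chain has no substituent. The one group on a reacting atom stands on C6: the difluoromethyl group, whose carbon holds two fluorines and one hydrogen. That group stays on C6 on both sides of the arrow.

At B3LYP-D3(BJ)/def2-SVP in the gas phase: electronic energies, counted from the minimum at the reactant end of the path; a bond's progress is the share made of its change in Wiberg bond order between the path's two ends.

26.0 kcal/mol is the barrier, -11.5 kcal/mol the reaction energy.

The saddle point has S7-C4 at 2.58 Å (bond order 0.30) and O2-C1 at 1.93 Å (bond order 0.40).

43%: so far, on the mean, the two forming and breaking bonds have come at the saddle point; over 205 steps of the class, computed alike, the median is 42%, and the middle eight tenths run from 40% to 44%: this step lies at the upper edge of that span, within a point of its end.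

These steps split at their median reaction energy, -11.7 kcal/mol: the more downhill half has its saddle points at a median of 41%, the other half at 43%: 2 points apart, the more downhill half the less far along, but step by step the tie is weak (a correlation of +0.47 between reaction energy and progress; under +0.50): in this class the two halves do not part clearly; this step is of the less downhill half.

Three classes computed alike, in the order of their median reaction energies, each with that median and with the median of how far the bonds have come at its saddle points: a ring closure of an N-imidoyl nitrile imine to a 4H-1,2,4-triazole, 39 steps: -50.8 kcal/mol, 11%; this step's class, 205 steps: -11.7 kcal/mol, 42%; an ester pyrolysis (syn elimination of an acid from a carboxylic or carbonic ester), 220 steps: +8.8 kcal/mol, 53%.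

In 0 of every 100 steps of this step's class the bond that stands in S7-C4's place is further along at the saddle point than the one in O2-C1's, in 77 the other way round; in 23 the two are level or no call can be made; in this step O2-C1 is the further along.

Eight of ten or more of the steps of this step's class keep within 2 points of its median; allow for as much on a next step of the class.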